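Which groups sit on or next to the reacting atoms of the step `C#[C:2][C:6](C)=O.C=[CH:1][NH2:4]>>C[C:6](=O)[NH2:4].C#[C:2][CH:1]=C`? In `C#[C:2][C:6](C)=O`, a ketone, the carbonyl carbon C6 bears a methyl group and a double bond to oxygen. Its third neighbour is C2, the inner carbon of a terminal alkyne. In `C=[CH:1][NH2:4]`, a vinyl amine, C1 bears one hydrogen, the amino nitrogen N4 and a double bond to a methylene end. N4 bears two hydrogens. Every species is drawn without a formal charge. By its class are meant the steps of two public data sets, computed anew, that share its pattern of bonds formed, broken and changed in order between the same elements.

Which bonds change? Two bonds form, C2-C1 and C6-N4. Two bonds break, C6-C2 and N4-C1. Each of the four reacting atoms therefore gains one partner and gives up another.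

What stays as it was? The methyl group and the oxygen remain on C6, and the triple bond at C2 remains a triple bond. The double bond from C1 to the methylene end also remains, and C1 keeps its hydrogen. N4 keeps both of its hydrogens, and no hydrogen changes its atom.

Which atoms make up the ring at the saddle point? The four reacting atoms do, linked in the order C1, C2, C6, N4, which gives a ring of four atoms there.

What is new in the products? In `C[C:6]([NH2:4])=O`, acetamide, C6 now bears N4, and the new C6-N4 bond makes the molecule a primary amide. In `C#[C:2][CH:1]=C`, vinylacetylene, C1 now bears the alkyne carbon C2 through the new C2-C1 bond.

Electronic energies in the gas phase, barriers from the separated molecules; both levels on geometries from B3LYP-D3(BJ)/def2-SVP.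

From M06-2X/def2-TZVP to ωB97M-V/def2-TZVP this step's barrier goes from 68.5 kcal/mol to 69.7 kcal/mol: by +1.2 kcal/mol. Its class, 34 steps computed alike, has a median of +1.3 kcal/mol for that change, with eight of ten from +0.6 kcal/mol to +1.8 kcal/mol: this step lies inside that span. For a next step of this class computed alike: add the class's median to the barrier at M06-2X/def2-TZVP and allow for 0.7 kcal/mol: in eight of ten or more of these steps the sum lay that near the barrier at ωB97M-V/def2-TZVP. For this step the sum is 69.8 kcal/mol and the barrier at ωB97M-V/def2-TZVP 69.7 kcal/mol: 0.1 kcal/mol apart, within the allowance; without the median added the miss is 1.2 kcal/mol; this step is itself among the 34 steps counted.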